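`[H]/N=[C:7](/C#N)[O:5][CH:9]=O`

Take C7-H9, C9-H9 and C7-O5, the bonds that have to be made and broken in `[H]/N=[C:7](/C#N)[O:5][CH:9]=O>>[H]/N=[CH:7]/C#N.O=[C:9]=[O:5]`. The steps classed with this one are steps that start from one molecule, taken from two public data sets and computed anew; they share one pattern of bonds with it: a carbon-hydrogen bond forms, a carbon-hydrogen bond breaks, a carbon-oxygen bond breaks and a carbon-oxygen single bond becomes a double bond. Of a structure only the changing bonds, and which of them have an atom in common, decide on membership; 9 non-hydrogen atoms is the largest member's size. What is the starting molecule? It is an open chain in which the oxygen O5 links two carbons, C7 and C9. C7 carries three groups: an imine nitrogen, double-bonded to it and bearing a hydrogen of its own, a cyano group, and O5. C7 bears no hydrogen in the reactant. C9 is a formyl carbon: it bears H9, a double bond to its own oxygen, and O5. What has to happen at C7? The new bond C7-H9 forms and C7-O5 breaks, which puts H9 on C7 in place of O5. And at C9? C9-H9 breaks, and O5-C9 rises to a double bond. At the saddle point the reacting atoms form a ring of four atoms: C7, O5, C9 and H9. The products are two separate molecules: `[H]/N=[CH:7]/C#N`, where C7 now bears the former H9 beside the imine nitrogen and the cyano group, and `O=[C:9]=[O:5]`, where C9 now bears two double bonds to oxygen, one of them to O5. One level throughout, B3LYP-D3(BJ)/def2-SVP, geometries and harmonic frequencies included; 298.15 K, an ideal gas at 1 atm; in this class one molecule passes through the saddle point; each barrier is taken from the minimum at the reactant end of the path. Zero-point energy, thermal enthalpy and entropy all change on the way up; the first two changes, and minus the temperature times the third, make the electronic barrier a free energy of activation. In electronic energy the barrier is 61.6 kcal/mol, in free energy 58.2 kcal/mol: this step's correction comes to -3.4 kcal/mol. 63 of this class's steps give a median correction of -4.1 kcal/mol; their middle four fifths span -5.7 kcal/mol to -2.8 kcal/mol; the step told here lies inside that range. An estimate for a further step of the class: its electronic barrier with 4.1 kcal/mol taken off, give or take 1.6 kcal/mol; at least four counted steps in five bear that out. Applied here the rule yields 57.5 kcal/mol, the calculation 58.2 kcal/mol; that leaves 0.7 kcal/mol, which is inside the margin. With the geometries unchanged, a better level, ωB97M-V/def2-TZVP, gives this step an electronic barrier of 68.6 kcal/mol.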